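Bonds to keep track of in `C[N+:6](C)(C)[N-:2][C:1](=[O:8])[CH2:7]c1cc(F)cc(F)c1>>C[N:6](C)C.Fc1cc(F)cc([CH2:7][N:2]=[C:1]=[O:8])c1`: C7-N2 has to form, while C7-C1 and N2-N6 have to break. The step drawn here, read from left to right, is a Curtius-type rearrangement of an N-acyl aminimide, the carbon group passing from the acyl carbon to nitrogen as the tertiary amine leaves.

The reactant `C[N+:6](C)(C)[N-:2][C:1](=[O:8])[CH2:7]c1cc(F)cc(F)c1` is one neutral molecule with two opposite formal charges on neighbouring atoms. N6 carries the plus charge and four substituents: three methyl groups and N2. N2 carries the minus charge and has two neighbours, N6 and the acyl carbon C1. C1 is the carbonyl carbon, with a double bond to O8 and single bonds to N2 and to the methylene carbon C7. C7 has two hydrogens and links C1 to a phenyl ring. That ring has two fluorine atoms, both meta to C7, and the ring carbon between them bears hydrogen. C7 and N2 stand one atom apart in the reactant, with C1 between them.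

Two molecules come out. `C[N:6](C)C` is trimethylamine, with neutral N6 bonded to its three methyl groups alone. `[O:8]=[C:1]=[N:2][CH2:7]c1cc(F)cc(F)c1` is the isocyanate: C7 now bears N2 in place of C1. N2 is neutral there, with C7 and C1 as its neighbours, and C1-N2 rises to a double bond. C1 ends with two neighbours, N2 and O8, each joined by a double bond.

Electronic energies in the gas phase, barriers from the reactant at its lowest located minimum; both levels on geometries from B3LYP-D3(BJ)/def2-SVP. From B3LYP-D3(BJ)/def2-SVP to B3LYP-D3(BJ)/def2-TZVP this step's barrier goes from 32.3 kcal/mol to 29.5 kcal/mol: by -2.8 kcal/mol. The median move among 33 steps of its class computed alike is -2.8 kcal/mol; eight of ten of those steps lie between -3.2 kcal/mol and -2.4 kcal/mol: this step lies inside that span. On a next step computed alike the B3LYP-D3(BJ)/def2-SVP barrier and the class's median together estimate the barrier that B3LYP-D3(BJ)/def2-TZVP would give, allowance 0.4 kcal/mol: the sum lay that near in eight of ten or more of the steps counted. Left as they are, this step's two barriers are 2.8 kcal/mol apart; the class's median added gives a sum of 29.5 kcal/mol, 0.0 kcal/mol away: within the allowance. The 33 steps counted do not include this step.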